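`[CH:7]#[N+:8][CH2-:9].CCO[C:5]#[CH:3]`

An ethoxy group sits on C5 of `CCO[C:5]#[CH:3]`, and C3 at the other end of the triple bond bears a hydrogen. In `[CH:7]#[N+:8][CH2-:9]`, C7 carries one hydrogen and C9 carries two. N8 stands between them with the formal positive charge, and C9 has the formal negative charge.

What happens to these two molecules? The reaction as drawn is `[CH:7]#[N+:8][CH2-:9].CCO[C:5]#[CH:3]>>CCO[C:5]1=[CH:3][CH2:9][N:8]=[CH:7]1`. The step drawn here, read from left to right, is a 1,3-dipolar cycloaddition of a nitrile ylide to an alkyne. Two bonds form, C7-C5 and C9-C3. The product holds a five-membered ring.

What should the structures say about the climb and the energy released? The forecaster reasoned that the ylide would be a strong nucleophile at C9, which is probably the wrong end, as a simple nitrile ylide is usually more nucleophilic at its nitrile carbon, here C7. It reasoned that the ethoxy group would make C5 the carbon best able to accept electrons. Pairing C9 with C3 was thus expected to be the mismatched orientation, and that should raise the barrier above that of an unactivated alkyne. The forecaster judged the dipole reactive enough to keep that barrier in check. The forecaster reasoned that two pi bonds would give way to two sigma bonds in the new ring. It expected the loss of the dipole's charge separation to be a large stabilization.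

How high is the barrier, then? What follows is electronic energy at ωB97M-V/def2-TZVP on geometries from B3LYP-D3(BJ)/def2-SVP in the gas phase, with each barrier counted from the separated molecules, wherever nothing else is named. The saddle point of this step has a barrier that comes to 8.5 kcal/mol above the separated molecules, in electronic energy at ωB97M-V/def2-TZVP//B3LYP-D3(BJ)/def2-SVP in the gas phase. The blind forecast of 11.0 kcal/mol for the barrier in electronic energy above the separated molecules at ωB97M-V/def2-TZVP//B3LYP-D3(BJ)/def2-SVP in the gas phase came out 2.5 kcal/mol too high.

What does the same saddle point cost in other kinds of energy? With zero-point energy, the step shows a barrier that comes to 9.3 kcal/mol above the separated molecules, in electronic energy with zero-point energy at ωB97M-V/def2-TZVP//B3LYP-D3(BJ)/def2-SVP in the gas phase. Enthalpy brings a barrier that comes to 8.9 kcal/mol above the separated molecules, in enthalpy at ωB97M-V/def2-TZVP//B3LYP-D3(BJ)/def2-SVP in the gas phase.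

The free energy of activation is the difference in Gibbs free energy between the saddle point and the separated molecules in a chosen standard state. The harmonic treatment yields a barrier that comes to 20.4 kcal/mol above the separated molecules, in free energy (harmonic, 1 atm) at ωB97M-V/def2-TZVP//B3LYP-D3(BJ)/def2-SVP in the gas phase. The treatment of low modes yields a barrier that comes to 20.8 kcal/mol above the separated molecules, in free energy (low modes after Grimme, 1 atm) at ωB97M-V/def2-TZVP//B3LYP-D3(BJ)/def2-SVP in the gas phase. With the other standard state, the harmonic treatment comes to a barrier that comes to 18.5 kcal/mol above the separated molecules, in free energy (harmonic, 1 M) at ωB97M-V/def2-TZVP//B3LYP-D3(BJ)/def2-SVP in the gas phase. The same standard state with the treatment of low modes comes to a barrier that comes to 18.9 kcal/mol above the separated molecules, in free energy (low modes after Grimme, 1 M) at ωB97M-V/def2-TZVP//B3LYP-D3(BJ)/def2-SVP in the gas phase.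

What do other levels of theory make of the same structures? Keeping the structures of the saddle point and of the minima on both sides as B3LYP-D3(BJ)/def2-SVP gave them, the barrier in electronic energy above the separated molecules in the gas phase is 6.8 kcal/mol at B3LYP-D3(BJ)/def2-SVP, 6.6 kcal/mol at M06-2X/6-31G(d), 8.8 kcal/mol at ωB97X-D/def2-SVP and 8.5 kcal/mol at ωB97M-V/def2-TZVP. Taken one at a time, going from B3LYP-D3(BJ)/def2-SVP to M06-2X/6-31G(d)//B3LYP-D3(BJ)/def2-SVP, in electronic energy in the gas phase, moves the barrier, counted from the separated molecules, by 0.2 kcal/mol: the two values count as about the same. In the same way, going from B3LYP-D3(BJ)/def2-SVP to ωB97X-D/def2-SVP//B3LYP-D3(BJ)/def2-SVP, in electronic energy in the gas phase, raises the barrier, counted from the separated molecules, by 2.0 kcal/mol.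

Where does the step lead? The path ends with a reaction energy of -99.6 kcal/mol between the minima at the two ends of the path, in electronic energy at ωB97M-V/def2-TZVP//B3LYP-D3(BJ)/def2-SVP in the gas phase. The geometry's own method gives a reaction energy of -94.8 kcal/mol between the minima at the two ends of the path, in electronic energy at B3LYP-D3(BJ)/def2-SVP in the gas phase. The two sides have a reaction energy of -104.6 kcal/mol between the separate, relaxed molecules of the two sides, in electronic energy at ωB97M-V/def2-TZVP//B3LYP-D3(BJ)/def2-SVP in the gas phase. The blind forecast of -68.0 kcal/mol for the reaction energy in electronic energy between the separate, relaxed molecules of the two sides at ωB97M-V/def2-TZVP//B3LYP-D3(BJ)/def2-SVP in the gas phase came out 36.6 kcal/mol too high.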